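Let us begin with what the forecaster could see: the structures, the bonds that change, the level, the medium and the question asked. It could see no number of the calculation. So we put on the board what it had in front of it: `C/[N:2]=[CH:1]/[O:8][c:9]1ncc(-c2ccccn2)cn1>>C[N:2]([CH:1]=[O:8])[c:9]1ncc(-c2ccccn2)cn1`. The step drawn here, read from left to right, is a Chapman rearrangement.

What can we read off the drawing? On the left, C9 is a ring carbon of the pyrimidine, standing between the two ring nitrogens. The ring carbon opposite C9 carries a pyridine ring. C9 is bonded to O8, O8 to C1, and C1 is joined by a double bond to N2, which carries the methyl group. On the right, N2 is bonded to C9, to C1 and to the methyl group, and C1 is joined by a double bond to O8. So C9-N2 forms and C9-O8 breaks, while O8-C1 rises to a double bond and C1-N2 drops to a single bond.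

The forecaster pictured N2 attacking C9 as O8 departs, through a tight cyclic arrangement of N2, C1, O8 and C9. The forecaster argued that in-line attack of the nitrogen lone pair on C9 would be out of reach, so this arrangement would push the barrier up. Against that, the forecaster reasoned that the two flanking ring nitrogens would make C9 open to attack and would take up the developing negative charge. The pyridine ring should draw off still more electron density. The forecaster also thought that the departing oxygen would be eased by spreading its charge over C1 and N2. The forecaster judged that these opposing pulls would settle on one definite barrier. The forecaster expected C9-N2 to be somewhat longer than C9-O8 at the transition state. It reasoned that the transition state should be central.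

Let us turn to the height of the climb. Unless something else is named, an energy here is a free energy (low modes after Grimme, 1 M) at PBE0-D3(BJ)/def2-SVP on geometries from B3LYP-D3(BJ)/def2-SVP in the gas phase and a barrier is counted from the reactant at its lowest located minimum. The calculation arrives at a barrier that comes to 30.5 kcal/mol above the reactant at its lowest located minimum, in free energy (low modes after Grimme, 1 M) at PBE0-D3(BJ)/def2-SVP//B3LYP-D3(BJ)/def2-SVP in the gas phase. The blind forecast of 30.0 kcal/mol for the barrier in free energy (low modes after Grimme, 1 M) above the reactant at its lowest located minimum at PBE0-D3(BJ)/def2-SVP//B3LYP-D3(BJ)/def2-SVP in the gas phase was 0.5 kcal/mol too low, which counts as a hit. For the step as a whole, we have a reaction energy that comes to -28.9 kcal/mol between the reactant and the product, each at its lowest located minimum, in free energy (low modes after Grimme, 1 M) at PBE0-D3(BJ)/def2-SVP//B3LYP-D3(BJ)/def2-SVP in the gas phase.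

Now we follow the two bonds along the path. For the breaking bond, the computed path has C9-O8 measuring 1.37 Å at the reactant end of the path and then C9-O8 measuring 1.64 Å at the transition state. The forecast of 1.78 Å for C9-O8 was 0.14 Å too long, which counts as a hit. Moving to the forming bond, we find C9-N2 measuring 1.78 Å. The forecast of 1.98 Å for C9-N2 was 0.20 Å too long. The path then ends with C9-N2 measuring 1.40 Å at the product end of the path.

How far have the bonds come at the saddle point? By bond order is meant the Wiberg bond order in the IAO basis, by charge the IAO charge, at B3LYP-D3(BJ)/def2-SVP. The optimised structure carries a C9-N2 bond order of 0.52 at the transition state beside a C9-O8 bond order of 0.61. Along the chain through C1, we see an O8-C1 bond order of 1.28 and a C1-N2 bond order of 1.61. In terms of progress, C9-N2 stands at 48% of its change in bond order, and C9-O8 stands at 38% of its change in bond order. The two forming and breaking bonds have made 43% of their change in bond order on average. The blind forecast that the transition state would be central holds: this is a central transition state.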